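Start with what sits around the reacting atoms in `[H]/N=[CH:3]\[CH:1](C)[CH:4](C)/[CH:8]=[N:5]/[H]>>C[CH:1]=[C:3]=N.C/[CH:4]=[CH:8]\[NH2:5]`: C1 and C4 each carry a methyl group and a hydrogen, and they are bonded to each other. C3 and C8 are imine carbons, each with one hydrogen, and each imine nitrogen has one hydrogen of its own. What is called its class here: steps of two public data sets, computed anew, whose bonds form, break and change in order between the same elements and in the same pattern as this one's. The single reactant is a diimine: a chain of four carbons running C3, C1, C4, C8, with an imine group at each end and a methyl group on each of the two inner carbons. C3 bears H3, the hydrogen that changes place, and N5 is the nitrogen of the imine at the other end of the chain. Two bonds break, H3-C3 and C4-C1, and one bond forms, N5-H3. The loss of C4-C1 splits the chain between the two methyl-bearing carbons, so one molecule gives two. Three bonds change order: C1-C3 rises to a double bond, C8-C4 rises to a double bond, and N5-C8 drops to a single bond. The nitrogen on C3 stays double-bonded to it. At the transition state the reacting atoms form a ring of six atoms: H3, C3, C1, C4, C8 and N5. One product, `C[CH:1]=[C:3]=N`, is a ketenimine, in which C3 now bears no hydrogen and has a double bond on each side. The other, `C/[CH:4]=[CH:8]\[NH2:5]`, is an enamine, in which N5 is now an amino group holding the former H3. Electronic energies in the gas phase, barriers from the minimum at the reactant end of the path; both levels on geometries from B3LYP-D3(BJ)/def2-SVP. From M06-2X/def2-TZVP to ωB97M-V/def2-TZVP this step's barrier goes from 71.9 kcal/mol to 74.2 kcal/mol: by +2.3 kcal/mol. In its class, 41 steps computed alike, the same change comes to +1.7 kcal/mol in the median and to between +0.6 kcal/mol and +2.3 kcal/mol in eight of ten: this step lies at the upper edge of that span. Add the class's median to a barrier at M06-2X/def2-TZVP: in eight of ten or more of these steps the sum lay within 1.1 kcal/mol of the barrier at ωB97M-V/def2-TZVP; on a next step of the class allow for as much. For this step too the sum came within the allowance: 73.6 kcal/mol, 0.6 kcal/mol from its barrier at ωB97M-V/def2-TZVP; without the median added the miss is 2.3 kcal/mol; this step is itself among the 41 steps counted.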